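`C[N+:9]([C-:3](c1ccccc1F)[CH:7]=[CH2:8])=[CH2:1]>>C[N:9]1[C:3](c2ccccc2F)=[CH:7][CH2:8][CH2:1]1`

`C[N+:9]([C-:3](c1ccncc1)[CH:7]=[CH2:8])=[CH2:1]>>C[N:9]1[C:3](c2ccncc2)=[CH:7][CH2:8][CH2:1]1`

One class holds both reactions shown: taken from left to right as drawn, either one is a 1,5-electrocyclisation of a C-vinyl azomethine ylide.

The 2-fluorophenyl member has a 2-fluorophenyl ring on C3 where the 4-pyridyl member has a 4-pyridyl ring, and that is the one change between the two structures. The bonds change alike in both reactions. On the left-hand side stands an open chain with a positive charge on N9 and a negative charge on C3. N9 carries a methylene end, C1, through a double bond, and C3 carries a vinyl group, C7 and C8. On the right-hand side stands a neutral molecule with a five-membered ring that holds one nitrogen. The new bond is C1-C8, and it closes that ring. The N9-C1 double bond drops to a single bond, the C7-C8 double bond drops to a single bond, and C3-C7 rises to a double bond. The formal charges are gone. The changed group sits directly on C3 on both sides, on an atom whose bonds change. In the 2-fluorophenyl member the fluorine stands on the ring carbon next to the one bonded to C3. In the 4-pyridyl member the ring nitrogen stands para to that carbon.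

What is compared throughout is the electronic reaction energy in the gas phase; both reaction energies are defined alike: the difference between the reactant and the product, each at its lowest located minimum, with the left-hand side subtracted; the four numbers rest on the structures optimised at B3LYP-D3(BJ)/def2-SVP; two reaction energies within 1.0 kcal/mol of each other are too close to call; otherwise the more negative one is named as the lower.

The reaction energies at B3LYP/def2-SVP are -37.4 kcal/mol (the 2-fluorophenyl member) and -38.4 kcal/mol (the 4-pyridyl member), 1.0 kcal/mol from each other: no lower member is named.

The 2-fluorophenyl member has a reaction energy of -36.6 kcal/mol at B3LYP-D3(BJ)/def2-SVP, the 4-pyridyl member one of -37.7 kcal/mol; the difference comes to 1.1 kcal/mol, and the lower value belongs to the 4-pyridyl member.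

On paper, the 4-pyridyl member's reaction forwards and the 2-fluorophenyl member's backwards add up to an exchange, whose energy is the 4-pyridyl member's reaction energy less the 2-fluorophenyl member's.

Putting B3LYP-D3(BJ)/def2-SVP in place of B3LYP/def2-SVP shifts the 2-fluorophenyl member's reaction energy by +0.8 kcal/mol and the 4-pyridyl member's by +0.7 kcal/mol; the difference was -1.0 kcal/mol and becomes -1.1 kcal/mol: a change of 0.1 kcal/mol.

Within the class (154 counted pairs from 112 reactions), a pair's difference changes by a median of 0.2 kcal/mol, against 0.6 kcal/mol for a reaction energy alone, both as sizes; in eight pairs out of ten the change is 0.8 kcal/mol or less; of 129 pairs with a lower member at B3LYP/def2-SVP, that member is still the lower at B3LYP-D3(BJ)/def2-SVP in 126, the other one in none, and the call is too close in 3; the pairs counted for the class include this pair.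

If a pair is a new one of this class, no correction is applied: the difference at B3LYP/def2-SVP is taken over at B3LYP-D3(BJ)/def2-SVP, and eight times out of ten that misses by 0.8 kcal/mol or less; the ranking is kept in 126 of 129 ranked pairs; one reaction energy alone shifts by 0.6 kcal/mol in the median, at least double the 0.2 kcal/mol of a difference; what is measured is the change of level, not the error of either level.

Carried over unchanged, this pair's difference would be off by 0.1 kcal/mol, within the 0.8 kcal/mol allowed; the call is too close at B3LYP/def2-SVP; at B3LYP-D3(BJ)/def2-SVP the lower reaction energy belongs to the 4-pyridyl member.

How often such an estimate holds was counted on some computed cases of the class; for further cases it may hold less often.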